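Look at this structure: `C[S:4](=O)(=O)[N:1]1[CH2:3][CH2:2][CH:8]([n:6]2nc(-c3ccc(Oc4ccccc4)cc3)c3c(N)ncnc32)[CH2:7][CH2:5]1`. Begin at the bare phenyl ring at its far end. An ether oxygen links that ring to a second benzene ring, and the second ring is bonded to a carbon of a pyrazole. That pyrazole is fused to a pyrimidine, and the pyrimidine carries an amino group. Walk round the pyrazole to N6, and you step off the fused rings onto C8. You are now on the piperidine: go from C8 through C2, C3, N1, C5 and C7, then back to C8. C2 and C7 flank C8, while C3 and C5 flank N1. At N1 sits S4, a sulfonyl sulfur holding a methyl group and two oxygens. The ring therefore carries its two groups at opposite ends, the fused rings on one and the sulfonyl on the other.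

What happens in this motion? No bond forms or breaks: this is a piperidine ring moving out of its chair. The drawing leaves the shapes open, and you have four questions to settle. How do the two groups stand on the ring? Where does the ring go? Does N1 stay pyramidal? How much energy does the step take? Before you answer them, note where the figures come from. The source of the geometries and energies is OrbMol v2 (a neural network potential).

Take the groups first. In the chair, N6 on C8 is axial and S4 on N1 is equatorial. A chair with an axial group need not be the lower of the ring's two chairs. Where does the ring go? A chair stands at the start and a twist-boat at the end. The potential imitates ωB97M-V/def2-TZVPD. How deep is the fold at each point? The ring's puckering amplitude is 0.56 Å in the chair, 0.56 Å at the saddle point and 0.75 Å in the twist-boat. And what of N1? The angle sum at N1 moves from about 345° through 360° in the transition structure to about 360°.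

Now you can turn to the energy. Values are gas-phase electronic energy, measured from the first minimum. Leaving the chair costs a 5.0 kcal/mol barrier. One starting conformer stands behind the barrier. The step ends 2.1 kcal/mol above its start. From the twist-boat, the ring faces a return barrier of 2.9 kcal/mol. Other ways out of this chair, and the other chair, were not computed.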